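`C[O:9][C:2]1(N)C[NH:1][CH2:3]1`

An amino group and a methoxy group sit on one ring carbon, C2, of the reactant in `C[O:9][C:2]1(N)C[NH:1][CH2:3]1>>C[O:9][CH2:3][C@:2]1(N)C[NH:1]1`. The bonds that change in this step: a carbon-nitrogen bond forms, a carbon-oxygen bond forms, a carbon-nitrogen bond breaks and a carbon-oxygen bond breaks; the members of its class, steps that start from one molecule, drawn from two public data sets and recomputed here, share this pattern. The class takes in which changing bonds share an atom and leaves out all else in a structure; in size the members go up to 9 non-hydrogen atoms. The reactant `C[O:9][C:2]1(N)C[NH:1][CH2:3]1` has a ring of four members, drawn as C2, an unlabelled methylene carbon, the nitrogen N1 and the carbon C3, which closes back onto C2. N1 carries one hydrogen and has C3 as one of its two ring neighbours. C2 carries no hydrogen and holds the methoxy group through O9, while C3 is a methylene carbon with two hydrogens. C2-O9 breaks, which takes the methoxy group off the ring carbon, and C3-N1 breaks, which opens the ring. C2-N1 forms and C3-O9 forms. At the saddle point, C2, N1, C3 and O9 make up a ring of four atoms. The product `C[O:9][CH2:3][C@:2]1(N)C[NH:1]1` has a new ring of three members, made of C2, N1 and the unlabelled methylene carbon. C2 now bears the amino group and a methoxymethyl arm, and it is drawn with a defined configuration. In this class one molecule passes through the saddle point; its barriers here are measured from the minimum at the reactant end of the path, at B3LYP-D3(BJ)/def2-SVP, gas phase, on that level's own geometries and harmonic frequencies. The zero-point energy is the vibrational energy left at absolute zero; the saddle point's share less the starting point's is added to the electronic barrier. This step has an electronic barrier of 75.9 kcal/mol; with zero-point energy it stands at 72.0 kcal/mol: a correction of -3.9 kcal/mol. Counted over 104 of the class's steps, the correction has a median of -4.0 kcal/mol; the middle four fifths reach from -4.6 kcal/mol to -2.8 kcal/mol; the step told here lies inside that range. For a further step of the class: its electronic barrier less 4.0 kcal/mol, margin 1.2 kcal/mol: enough in at least four of five counted steps. Here: 71.9 kcal/mol with the median correction, 72.0 kcal/mol by the calculation: 0.1 kcal/mol apart, inside the margin.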